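`CC[CH:6]=[C:8]=O.CC(C)(C)C=[C:3]=[O:5]`

Read as drawn, the reaction places an ethyl group on C6 of one ketene and a tert-butyl group on the carbon joined to C3 of the other: `CC[CH:6]=[C:8]=O.CC(C)(C)C=[C:3]=[O:5]>>CC[C@H:6]1[C:8](=O)[O:5]/[C:3]1=C\C(C)(C)C`. The step drawn here, read from left to right, is a [2+2] cycloaddition of two ketenes to a 4-alkylidene beta-lactone (the diketene type).

The ketene `CC[CH:6]=[C:8]=O` supplies C6 and C8. C6 bears the ethyl group and one hydrogen, and it is doubly bonded to C8. C8 is the middle carbon of its ketene, doubly bonded to C6 on one side and to an unlabelled oxygen on the other, and it bears no substituent of its own. The ketene `CC(C)(C)C=[C:3]=[O:5]` supplies C3 and O5. C3 is likewise the middle carbon of a ketene; it is doubly bonded to O5 and to an unlabelled carbon that bears one hydrogen and the tert-butyl group. The ethyl group thus stands directly on a reacting atom, whereas the tert-butyl group stands one atom away from C3, on a carbon that remains doubly bonded to C3 in the product.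

In the product `CC[C@H:6]1[C:8](=O)[O:5]/[C:3]1=C\C(C)(C)C`, C6, C8, O5 and C3 make up a four-membered ring, in that sequence. Two bonds form. The new bond C6-C3 joins the ethyl-bearing carbon of one ketene to the middle carbon of the other, and the new bond C8-O5 joins the middle carbon of the ethyl-bearing ketene to the oxygen of the other. C6-C8 drops to a single bond, and C3-O5 drops to a single bond. Both of these remain in the ring, so no bond of the reactants breaks.

The substituents of the ring can then be read off. C6 keeps its ethyl group and its hydrogen, and it is a stereocentre as drawn. C8 keeps its unlabelled oxygen as a carbonyl group and, with O5, forms the ring ester. C3 keeps its double bond to the unlabelled carbon, now outside the ring, and that carbon bears the tert-butyl group. Each ketene contributes two adjacent ring atoms. The position of the saddle point between the two ends comes from the path traced down from it in both directions.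

A bond's progress is the share made of its change in Wiberg bond order from end to end of the path; the energies, electronic, in the gas phase, at B3LYP-D3(BJ)/def2-SVP, count from the complex of the two partners. The barrier comes to 21.1 kcal/mol, the reaction energy to -26.7 kcal/mol. The saddle point has C6-C3 at 1.68 Å (bond order 0.68) and C8-O5 at 2.44 Å (bond order 0.13). There the two forming bonds have come 41% of their way on the mean; in its class, 251 steps computed alike, the median is 33% and eight of ten lie between 26% and 44%: this step lies inside that span. These steps split at their median reaction energy, -30.7 kcal/mol: the more downhill half has its saddle points at a median of 28%, the other half at 39%: in this class the bonds have come less far at the saddle points of the more downhill steps; this step is of the less downhill half. Three classes, computed alike and ordered by their median reaction energies, each with that median and, behind it, the median of how far the bonds have come at its saddle points: 633 steps of the kind a 1,3-dipolar cycloaddition of a sulfine (a thiocarbonyl oxide) to an alkyne: -56.9 kcal/mol, 30%; this step's own class, 251 steps: -30.7 kcal/mol, 33%; 89 steps of the kind a loss of carbon dioxide from a 1,3,4-oxadiazol-2(3H)-one to a nitrile imine: +38.3 kcal/mol, 70%. Of every 100 steps of this step's class 97 have the bond in C6-C3's place further along at the saddle point, 0 the one in C8-O5's place, and in 3 the two are level or no call can be made; in this step C6-C3 is the further along. In this step's class the bonds have come within 11 points of the class's median in eight of ten or more of the steps: so much to allow for on a next step of the class; less far the more downhill that next step is. At the more reliable ωB97M-V/def2-TZVP the median reaction energy for the 1,3-dipolar cycloaddition of a sulfine to an alkyne would be about -49 kcal/mol in place of -56.9 kcal/mol.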